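Seeing `N(O)C(=O)c1cn(Cc2cc(Br)ccc2)c2[cH:9][cH:1][c:3]([N+]([O-])=O)cc2c1=O.[CH3:4]>>[O-][N+](=O)[C:3]1C=c2c(=O)c(cn(c2=[CH:9][C@@H:1]1[CH3:4])Cc1cc(Br)ccc1)C(=O)NO`, the forecaster reasoned that the strong new bond should make the step exothermic and the transition state early. As drawn, the step is an attack of a small carbon radical at a carbon of a six-membered aromatic ring. The reactants are the substrate `[cH:9]1c2n(Cc3cccc(c3)Br)cc(c(=O)c2c[c:3]([cH:1]1)[N+]([O-])=O)C(=O)NO` and the methyl radical `[CH3:4]`. In the substrate, C1 is a ring carbon bearing hydrogen, bonded to C9 and to C3, and C3 carries the nitro group. In the product as drawn, C1 bears both hydrogen and the methyl carbon C4, and the unpaired electron is drawn on C3. C1-C4 is the new bond, while C1-C3 and C9-C1 each drop to a single bond.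

The forecaster reasoned from the barrier of methyl addition to benzene and expected several features here to lower it. The developing spin should land largely on C3 and be delocalised by the nitro group. That spin should also spread through C9 into the fused ring with its carbonyl and its nitrogen. The forecaster thought the ring electron-poor and the methyl radical slightly nucleophilic, so polar donation should stabilise the transition state further. The large, polarisable substrate should add some long-range attraction. The forecaster concluded that the barrier should lie below the benzene value. It inferred that a step this early and more exothermic than addition to benzene should have a long forming bond at the saddle point.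

The question now is how high the barrier comes out. The origin of both energies and geometries is OrbMol v2, which is a neural network potential. The zero is the separate molecules, with gas-phase electronic energy. For the attack of the methyl radical on C1, the calculation shows a barrier of 5.0 kcal/mol. The blind forecast of 5.5 kcal/mol for the barrier lies 0.5 kcal/mol over the calculated value. The step as a whole carries a reaction energy of -19.2 kcal/mol between the isolated, relaxed molecules of the two sides. The path started from a single starting conformer.

The geometry comes next, beginning with the ring around the attacked carbon. The ring shows C1-C3 measuring 1.39 Å at the reactant end of the path and C9-C1 at 1.37 Å at the start of the path. The same two bonds appear as C1-C3 at 1.41 Å in the transition state and C9-C1 at 1.40 Å at the saddle point. The third picture has C1-C3 of length 1.49 Å at the end of the path and C9-C1 at 1.49 Å at the product end. The new bond measures C1-C4 at 1.55 Å in the path's last minimum. The remaining distance is the forming bond in the saddle-point structure, with C1-C4 measuring 2.22 Å at the saddle point. The forecast of 2.32 Å for C1-C4 is 0.10 Å longer than the calculated value. The potential approximates ωB97M-V in def2-TZVPD. A fit to DFT on like steps raised the energy of the separated reactants by four tenths of a kcal/mol.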